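Start with what the drawing alone guarantees. The reactant `C[C:5](=O)[NH:7]O[C:1](C)=[CH2:9]` has an acetyl carbon C5, which carries a methyl group and a carbonyl oxygen and is bonded to N7. N7 bears one hydrogen and is linked through an oxygen atom to C1. C1 carries a methyl group and is doubly bonded to the terminal methylene carbon C9. The product `C[C:5](=O)[CH2:9][C@:1]1(C)O[NH:7]1` holds a three-membered ring made of C1, the oxygen and N7, and the acetyl group now hangs on C9.

Comparing the two drawings gives the list of changes. C5-C9 forms. N7-C1 forms, and with it the small ring closes. N7-C5 breaks. C1-C9 drops to a single bond. The acetyl carbon thus leaves nitrogen for the methylene carbon, while nitrogen takes up the carbon next to that one. The reacting atoms C5, N7, C1 and C9 form a ring of four atoms at the transition state.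

A drawing says what changes and is silent on the rest. How high is the barrier? Where on the path does the transition state lie? Does N7-C1 change along with C5-C9, or do the two keep an order? Each question needs a number, and each number needs its conventions. On the energies: unless something else is named, an energy here is an electronic energy at B3LYP-D3(BJ)/def2-SVP in the gas phase, and a barrier is counted from the minimum at the reactant end of the path. On the bonds: bond orders are Wiberg bond orders in the IAO basis and charges are IAO charges.

The place to look is the acetyl carbon, which is held between its old partner N7 and its new partner C9, and then the distance from N7 to C1 across the ring of reacting atoms. The calculation locates such a point: 52% into the stretch of the path in which the bonds change, the electronic energy at B3LYP-D3(BJ)/def2-SVP in the gas phase stands at 68.9 kcal/mol above the minimum at the reactant end of the path; C5-C9 is 1.81 Å long (bond order 0.52), N7-C1 is 2.07 Å long (0.12), N7-C5 is 1.80 Å long (0.63).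

What must be known next is the position of the top of the path. As computed, the transition state lies at 59% of the stretch of the path in which the bonds change. The height of that top is the next thing to ask for. The path itself shows a 71.0 kcal/mol barrier in electronic energy above the minimum at the reactant end of the path at B3LYP-D3(BJ)/def2-SVP in the gas phase. A sceptic asks whether a second treatment of the same geometries tells a different tale, and it returns a 68.9 kcal/mol barrier in electronic energy above the minimum at the reactant end of the path at ωB97M-V/def2-TZVP//B3LYP-D3(BJ)/def2-SVP in the gas phase.

Beyond the top, the bond to watch is the one that closes the three-membered ring, set beside the two bonds at the acetyl carbon. On the product side of the saddle point, 74% into the stretch of the path in which the bonds change, the electronic energy at B3LYP-D3(BJ)/def2-SVP in the gas phase stands at 63.0 kcal/mol above the minimum at the reactant end of the path; C5-C9 is 1.61 Å long (bond order 0.84), N7-C1 is 1.86 Å long (0.58), N7-C5 is 2.04 Å long (0.27).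

One question of sequence remains, that of the two new bonds, and on it the calculation does give a ruling: along the path N7-C1 lags behind C5-C9.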